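What sits on the reacting atoms? The drawing answers: `c1ccc(S/[CH:4]=[CH:2]/[CH:7]=[CH2:1])cc1.FC(F)[CH:8]=[O:6]>>FC(F)[C@@H:8]1[C@H:4](Sc2ccccc2)[CH:2]=[CH:7][CH2:1][O:6]1`. A phenylthio group is bonded to C4, one end of the chain C4, C2, C7, C1, and the other end, C1, is a plain methylene end. A difluoromethyl group stands on C8, the aldehyde carbon that carries O6. The new bonds must be C4-C8 and C1-O6. As drawn, C2-C7 rises to a double bond, and C4-C2, C7-C1 and C8-O6 each drop to a single bond. The product holds a six-membered ring with one oxygen in it.

As drawn, from left to right, this step is a hetero-Diels-Alder reaction of a diene with a heterodienophile.

What could be foreseen from this alone? The forecaster reasoned that the sulfur lone pair would push electron density through the diene. The forecaster reasoned that the two fluorines would make the aldehyde a strong acceptor. The forecaster expected this polarisation to bring the barrier well below that of an unactivated diene and a plain aldehyde. For the overall energy, the forecaster thought that the strong carbon-oxygen pi bond and the lost conjugation of sulfur with a full diene would reduce the energy released. The forecaster judged that two ordinary new bonds should still leave the step clearly downhill.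

Before any energy can be trusted, the terms of the count need fixing. Unless something else is named, barriers are counted from the separated molecules and given in electronic energy, in the gas phase, at ωB97M-V/def2-TZVP//B3LYP-D3(BJ)/def2-SVP.

How high, then, is the saddle point? The calculation arrives at a 23.3 kcal/mol barrier at ωB97M-V/def2-TZVP//B3LYP-D3(BJ)/def2-SVP in the gas phase, in electronic energy, above the separated molecules. The blind forecast of 15.0 kcal/mol for the barrier in electronic energy above the separated molecules at ωB97M-V/def2-TZVP//B3LYP-D3(BJ)/def2-SVP in the gas phase turned out 8.3 kcal/mol too low.

But is the separated pair the sole possible zero? The two partners also form a complex, and counting from that minimum yields a 25.7 kcal/mol barrier at ωB97M-V/def2-TZVP//B3LYP-D3(BJ)/def2-SVP in the gas phase, in electronic energy, above the complex of the two partners. How far apart do the two zeros lie on the geometry's own level? Counted from the complex of the two partners the barrier in electronic energy at B3LYP-D3(BJ)/def2-SVP in the gas phase is 5.6 kcal/mol higher than counted from the separated molecules. The depth of the complex is no sharp number here: in a double-zeta basis close partners borrow each other's basis functions, and that lowers both the complex and the transition state by a few kcal/mol against the separated molecules.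

What happens when the geometries stay and the level changes? On the geometries optimised at B3LYP-D3(BJ)/def2-SVP, the saddle point's and those of the minima on both sides, the barrier in electronic energy above the separated molecules in the gas phase comes to 15.0 kcal/mol at B3LYP-D3(BJ)/def2-SVP, 13.6 kcal/mol at PBE0-D3(BJ)/def2-SVP, 19.6 kcal/mol at PBE0-D3(BJ)/def2-TZVP, 23.5 kcal/mol at ωB97X-D/6-311+G(d,p) and 23.3 kcal/mol at ωB97M-V/def2-TZVP. How large is each move? Set against B3LYP-D3(BJ)/def2-SVP, PBE0-D3(BJ)/def2-SVP//B3LYP-D3(BJ)/def2-SVP lowers the barrier, counted from the separated molecules, by 1.4 kcal/mol; both barriers are in electronic energy in the gas phase. Next, set against B3LYP-D3(BJ)/def2-SVP, ωB97X-D/6-311+G(d,p)//B3LYP-D3(BJ)/def2-SVP raises the barrier, counted from the separated molecules, by 8.5 kcal/mol; both barriers are in electronic energy in the gas phase. The third case is this: set against B3LYP-D3(BJ)/def2-SVP, PBE0-D3(BJ)/def2-TZVP//B3LYP-D3(BJ)/def2-SVP raises the barrier, counted from the separated molecules, by 4.6 kcal/mol; both barriers are in electronic energy in the gas phase.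

And does a surrounding continuum alter the count? In the calculation, the barrier, counted from the separated molecules, rises by 1.1 kcal/mol on the way from the gas phase into a conductor-like polarizable continuum model of acetonitrile, at B3LYP-D3(BJ)/def2-SVP, in electronic energy. With the second model of that solvent, the barrier, counted from the separated molecules, moves by 0.8 kcal/mol on the way from the gas phase into the SMD (solvation model based on density) continuum model of acetonitrile, at B3LYP-D3(BJ)/def2-SVP, in electronic energy: the two values count as about the same. Turning to the other solvent, the barrier, counted from the separated molecules, moves by 0.6 kcal/mol on the way from the gas phase into a conductor-like polarizable continuum model of toluene, at B3LYP-D3(BJ)/def2-SVP, in electronic energy: the two values count as about the same. Its second model completes the set: the barrier, counted from the separated molecules, moves by 0.7 kcal/mol on the way from the gas phase into the SMD (solvation model based on density) continuum model of toluene, at B3LYP-D3(BJ)/def2-SVP, in electronic energy: the two values count as about the same.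

Where, finally, does the step lead? The path carries a -21.9 kcal/mol reaction energy at ωB97M-V/def2-TZVP//B3LYP-D3(BJ)/def2-SVP in the gas phase, in electronic energy, between the minima at the two ends of the path. Beside it stands a -20.8 kcal/mol reaction energy at B3LYP-D3(BJ)/def2-SVP in the gas phase, in electronic energy, between the minima at the two ends of the path. The count ends with a -30.2 kcal/mol reaction energy at ωB97M-V/def2-TZVP//B3LYP-D3(BJ)/def2-SVP in the gas phase, in electronic energy, between the separate, relaxed molecules of the two sides. As for the overall energy change, the blind forecast of -19.0 kcal/mol for the reaction energy in electronic energy between the separate, relaxed molecules of the two sides at ωB97M-V/def2-TZVP//B3LYP-D3(BJ)/def2-SVP in the gas phase turned out 11.2 kcal/mol too high.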